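Look at the reaction as drawn: `CC(=O)[N-:3][N+:5](C)=[CH2:8].COC(=O)[CH:1]=[CH2:7]>>COC(=O)[C@@H:1]1[N:3](C(C)=O)[N:5](C)[CH2:8][CH2:7]1`. What sits on the reacting atoms? Take the left-hand molecule. N3 carries an acetyl group and a formal negative charge. Its neighbour N5 carries a methyl group and a formal positive charge, and N5 is double-bonded to C8. C8 bears two hydrogens and nothing else: you are looking at a bare methylene end. Now the right-hand molecule, methyl acrylate. C1 carries the methyl ester group and one hydrogen, and C1 is double-bonded to C7. C7 bears two hydrogens, which makes it a second methylene end. Compare the four atoms at the ends of the new bonds. C8 and C7 bear nothing beyond hydrogen, while N3 and C1 each have a carbonyl carbon directly attached.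

The step drawn here, read from left to right, is a 1,3-dipolar cycloaddition of an azomethine imine to an alkene.

What has to happen between these atoms? Two bonds form. C8-C7 forms, and it joins the methylene end of one molecule to the methylene end of the other. N3-C1 is the other new bond, and it joins the nitrogen with the acetyl group to the carbon with the ester group. Two bonds that are already there change as well. C8-N5 drops to a single bond. C7-C1 drops to a single bond. Neither is lost: you will find both again in the product.

What does that make? Walk round the atoms: C1 to N3, N3 to N5, N5 to C8, C8 to C7, and C7 to C1. The product holds a five-membered ring with two adjacent nitrogens. And where do the groups end up? The acetyl group stays on N3, the methyl group stays on N5, and the methyl ester group stays on C1, which keeps its hydrogen and is drawn as a stereocentre. C7 and C8 are now ring methylene carbons. The formal charges on N3 and N5 are gone, and the product is drawn neutral throughout.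

The saddle point of this step in the calculation is exo, with the ester carbonyl group s-cis to the reacting C7-C1 double bond. From it, the path was followed down to both ends.

Counted from the complex of the two partners, the energies are electronic, at B3LYP-D3(BJ)/def2-SVP in the gas phase; how far a bond has come is measured by the share made of its change in Wiberg bond order from end to end of the path. 6.5 kcal/mol is the barrier, -34.7 kcal/mol the reaction energy. The saddle point has C8-C7 at 2.11 Å (bond order 0.41) and N3-C1 at 2.41 Å (bond order 0.22). At the saddle point the two forming bonds have come 31% of their way on the mean; its class, 120 steps computed alike, has a median of 31%, with eight of ten from 27% to 34%: this step lies inside that span. Cut in two at their median reaction energy, -37.5 kcal/mol, these steps stand so: the more downhill half has its saddle points at a median of 31%, the other half at 32%: within a point of each other: in this class the two halves do not part; this step is of the less downhill half. Three classes, computed alike and ordered by their median reaction energies, each with that median and, behind it, the median of how far the bonds have come at its saddle points: this step's class, 120 steps: -37.5 kcal/mol, 31%; a loss of carbon dioxide from a beta-lactone ([2+2] cycloreversion to an alkene), 142 steps: -14.7 kcal/mol, 59%; a loss of carbon dioxide from a 1,3,4-oxathiazol-2-one to a nitrile sulfide, 44 steps: +8.6 kcal/mol, 62%. Eight of ten or more of the steps of this step's class keep within 4 points of its median; allow for as much on a next step of the class.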